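A: The forecaster had the structures, the bonds that change, the level and the medium in front of it, and it had no number of the calculation. The step it looked at is `O=[C:2]1[C@@H:8]2[CH:4]=[C:10](c3ccccc3)[C@H:3]([O:9]1)[C:1](C(F)(F)F)=[CH:7]2>>O=[C:2]=[O:9].FC(F)(F)[c:1]1[cH:3][c:10](-c2ccccc2)[cH:4][cH:8][cH:7]1`.

B: Read the left side for me.

A: A six-membered carbocycle runs through C8, C4, C10, C3, C1 and C7. C10 carries the phenyl group and C1 carries the trifluoromethyl group. Double bonds are drawn at C4-C10 and C7-C1. A lactone bridge spans the ring: C8 is joined to the carbonyl carbon C2, C2 is joined to O9, and O9 is joined to C3.

B: And the right side?

A: Carbon dioxide, built from C2, O9 and the carbonyl oxygen, and a benzene ring made of the same six ring carbons. The phenyl and trifluoromethyl groups stay on C10 and C1. The bonds that break are C8-C2 and C3-O9.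

A: The step drawn here, read from left to right, is a retro-Diels-Alder loss of carbon dioxide from the bicyclic adduct of a 2-pyrone and an alkyne.

B: Two bonds to break, then. What height did the forecaster reason toward?

A: The forecaster reasoned that a new aromatic ring and a very stable gas should pull the barrier down. It also reasoned that two strong sigma bonds would have to stretch before that gain is felt, and that this should hold the barrier up.

B: And the two bonds themselves?

A: The forecaster expected them to break out of step. The forecaster judged C3-O9 the weaker bond, and it expected the double bond growing in carbon dioxide to assist the cleavage. It reasoned, mistakenly, that the phenyl group on C10 should spread any positive character at C3; C10 is the middle carbon of an allyl unit, and such a charge would spread to C4 and C7, not into the phenyl group. It thought the trifluoromethyl group on C1 would work against that positive character, but on its mistaken premise it judged the phenyl group and the ring to be stronger. The forecaster expected C3-O9 to stretch further, and it expected C8-C2 to trail somewhat.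

B: What look of the transition state came out of that?

A: The forecaster pictured both bonds stretched well past their reactant lengths, and it concluded that the transition state should be central.

B: Now the calculation. Where do the energies stand?

A: Barriers are counted from the reactant at its lowest located minimum; unless something else is named they are given in electronic energy, in the gas phase, at ωB97M-V/def2-TZVP//B3LYP-D3(BJ)/def2-SVP. For the whole step the calculation gives a -43.6 kcal/mol reaction energy in electronic energy between the separate, relaxed molecules of the two sides at ωB97M-V/def2-TZVP//B3LYP-D3(BJ)/def2-SVP in the gas phase.

B: And the climb?

A: The climb comes out as a barrier of 20.6 kcal/mol in electronic energy above the reactant at its lowest located minimum at ωB97M-V/def2-TZVP//B3LYP-D3(BJ)/def2-SVP in the gas phase. The blind forecast of 26.0 kcal/mol for the barrier in electronic energy above the reactant at its lowest located minimum at ωB97M-V/def2-TZVP//B3LYP-D3(BJ)/def2-SVP in the gas phase came out 5.4 kcal/mol too high.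

B: Take the carbon-carbon bond next.

A: The optimised structures have C8-C2 measuring 1.55 Å at the reactant end of the path and C8-C2 measuring 1.79 Å at the transition state. The forecast of 2.15 Å for C8-C2 came out 0.36 Å too long.

B: The carbon-oxygen bond?

A: Here the path runs from C3-O9 measuring 1.46 Å at the reactant end of the path to C3-O9 measuring 1.90 Å at the transition state. The forecast of 2.25 Å for C3-O9 came out 0.35 Å too long.

B: How far have the bonds come at that point?

A: The charges are IAO charges and the bond orders are of Wiberg's kind, in the IAO basis, at B3LYP-D3(BJ)/def2-SVP. The two breaking bonds carry a C8-C2 bond order of 0.61 at the transition state and a C3-O9 bond order of 0.46. C8-C2 has covered 32% of the way to its product bond order, and C3-O9 has covered 49% of the way to its product bond order. C3-O9 is further along than C8-C2 at the transition state.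

B: What about the ring and the carbon dioxide unit?

A: Around C8 the ring has a C8-C4 bond order of 1.12 at the transition state and a C8-C7 bond order of 1.12. Around C3 stand a C10-C3 bond order of 1.14 and a C3-C1 bond order of 1.15. The two drawn double bonds carry a C4-C10 bond order of 1.63 and a C7-C1 bond order of 1.65. On the carbon dioxide side stands an O9-C2 bond order of 1.41.

B: And the path as a whole?

A: Along the path the bonds change in one stage. On average the two breaking bonds stand at 41% of their change in bond order at the transition state. The blind forecast that the transition state would be central holds: the saddle point is central.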